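Exam question: how high is the barrier of this step, and how many correct numbers can stand for it?

The structures as drawn are `c1c2c(ccc(c2)/N=C/c2c(Br)c(cc([c:5]2[O-:3])OCC)Br)[nH]c1.[CH3:6][Br:2]>>C(C)Oc1[c:5]([O:3][CH3:6])c(/C=N/c2cc3cc[nH]c3cc2)c(Br)c(c1)Br.[Br-:2]`. In the substrate, O3 carries the formal negative charge and sits on the ring carbon C5. The two ring carbons beside C5 bear the ethoxy group and the carbon of the carbon-nitrogen double bond, and two further ring carbons bear bromine. In the bromomethane, C6 carries three hydrogens and Br2. In the product, O3 is bonded to both C5 and C6, and the bromide stands alone as an anion. The new bond is O3-C6, and C6-Br2 breaks.

What happens here is a displacement of halide from an alkyl halide by an aryloxide.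

What barrier belongs to this step? What becomes of that number when the kind of energy changes, and what becomes of it when the zero changes?

Coordinates and energies were computed with a neural network potential, OrbMol v2. For the first number, barriers count from the isolated molecules, in gas-phase electronic energy, save where noted. This step has a 4.7 kcal/mol barrier, in electronic energy, above the isolated molecules. The path started from one starting conformer.

The next kind of energy is free energy. The treatment of low modes after Grimme places the entropy of each vibration between that of a harmonic oscillator and that of a free rotor, the closer to the rotor the softer the vibration, while zero-point energy and enthalpy stay harmonic. Free energy (low modes after Grimme, at 298 K and 1 atm) in place of electronic energy lifts the barrier measured from the isolated molecules by 12.6 kcal/mol. The step then has a 17.3 kcal/mol barrier, in free energy, above the isolated molecules.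

From where is the barrier counted? Up to here the zero has been the isolated molecules. The two partners also form a bound pair, and that minimum offers a second zero. For that second zero this step has a 14.8 kcal/mol barrier, in electronic energy, above the partners' complex. Counting from the two partners' complex instead of the separated molecules puts 10.1 kcal/mol on the electronic barrier. In free energy this step has a 16.6 kcal/mol barrier, in free energy, above the partners' complex. The potential imitates ωB97M-V in def2-TZVPD.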